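`CSc1c2c(=O)[nH]c(C)[n:6][c:1]2[n:7](-[c:2]2[cH:4]cc(Cl)c[c:5]2C)[n:3]1`
`C[C@@H]1COc2nc(N(C)C)[n:16][c:17](-[c:14]3[c:11]([CH3:10])ccc[cH:13]3)[c:12]2[C:15](=O)N(Cc2cc(C(F)(F)F)cc(C(F)(F)F)c2)C1`

The part that moves is N7-C2 in compound P, `CSc1c2c(=O)[nH]c(C)[n:6][c:1]2[n:7](-[c:2]2[cH:4]cc(Cl)c[c:5]2C)[n:3]1`, and C14-C17 in compound Q, `C[C@@H]1COc2nc(N(C)C)[n:16][c:17](-[c:14]3[c:11]([CH3:10])ccc[cH:13]3)[c:12]2[C:15](=O)N(Cc2cc(C(F)(F)F)cc(C(F)(F)F)c2)C1`.

The step, each time, is the passage of two linked aromatic rings through a common plane. In both drawings a benzene ring with a methyl group sits at one end of the axis, and a fused ring system containing nitrogen sits at the other. The origin of the energies and structures is OrbMol v2, which is a neural network potential.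

Around N7-C2 of compound P, C5 bears a methyl group, C4 bears a hydrogen, C1 belongs to a fused ring and N3 is bare. Of the four atoms beside the axis of compound Q, C12 belongs to a fused ring, N16 is bare, C11 bears a methyl group and C13 bears a hydrogen. What differs at the axis lies on the fused side. N7 is a nitrogen of a pyrazole ring, whereas C17 is a carbon of a pyrimidine ring. C1 is bonded to the bare ring nitrogen N6, whereas C12 is bonded to C15, the carbon of a carbonyl group.

Going through the plane brings C1 of compound P past C4 and N3 past C5. Going through the plane brings C11 of compound Q past N16 and C13 past C12. In both, then, the methyl group goes by a bare ring nitrogen. The difference lies on the hydrogen side, where the passing hydrogen meets N6 in one drawing and the carbonyl group in the other. Which of the two climbs the higher barrier? The measure is gas-phase electronic energy, from the starting form. The passage costs a climb of 5.1 kcal/mol to the saddle point for compound P, against a climb of 13.7 kcal/mol to the saddle point for compound Q. One starting conformer of each molecule was followed.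

Attention belongs on both sides of each axis as the rings go by, and the geometry can be followed one molecule at a time. The angle between the two ring planes of compound P reads 0° at the top, against about 55° at the outset and about 55° at the finish. Where C1 of compound P passes C4, the nearest approach is N6···H4 at 2.12 Å. The end minus the start of compound P comes to 0.1 kcal/mol, and the two count as level. The potential imitates ωB97M-V in def2-TZVPD.

The second molecule runs through the same motion, with the carbonyl group now in the path of the passing hydrogen. The twist of one ring against the other of compound Q is about 70° at the outset, 5° at the top and about 85° at the finish. The torsion angle C11-C14-C17-C12 of compound Q is 173° at the top. Where C11 of compound Q passes N16, the nearest approach is H10···N16 at 2.44 Å. At the top, where C13 of compound Q meets C12, H13···C15 is down to 2.08 Å. C14-C17 of compound Q moves from 1.49 Å through 1.51 Å at the top to 1.49 Å. Each molecule has a single computed saddle point here, and more may exist. The angle C14-C17-C12 of compound Q goes from 120° at the outset to 125° at the top and to 120° at the finish. The end of compound Q lies 1.0 kcal/mol above the start, which leaves a return barrier of compound Q of 12.7 kcal/mol.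

Compound P passes over a barrier 8.6 kcal/mol lower than that of compound Q. Away from the axis, compound P carries a methylthio group and a chlorine atom, while compound Q carries a ring holding C15 and an amide nitrogen, with a benzyl group bearing trifluoromethyl groups on that nitrogen. These molecules differ in more than the groups beside the axis.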